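A: Start from the drawing: `CC(=O)O[C@H:1]1[CH:8]=[CH:7][CH2:2][S:9]1(=O)=O>>CC(=O)O/[CH:1]=[CH:8]\[CH:7]=[CH2:2].O=[S:9]=O`. C1 carries the acetoxy group through an oxygen atom and is bonded to S9. C2 is a methylene carbon, also bonded to S9, and S9 holds two oxo groups. C8 and C7 stand between C1 and C2, joined by a double bond, and these five atoms make up the ring.

B: And on the right-hand side?

A: Sulfur dioxide leaves, and the open chain keeps the acetoxy group on C1. C1-S9 and C2-S9 break. C1-C8 rises to a double bond, C7-C2 rises to a double bond, and C8-C7 drops to a single bond. As drawn, from left to right, this step is a cheletropic loss of sulfur dioxide from a 3-sulfolene to a diene.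

B: Where were the structures found?

A: The saddle point and the minima on both sides were optimised at B3LYP-D3(BJ)/def2-SVP. Every other level here is a single point on those geometries.

B: Then two questions are open. How high is the barrier, and how far does that number differ from level to level?

A: Begin with the geometry's own level. What follows is electronic energy at B3LYP-D3(BJ)/def2-SVP in the gas phase wherever nothing else is named, with each barrier counted from the reactant at its lowest located minimum. The calculation finds a barrier in electronic energy above the reactant at its lowest located minimum at B3LYP-D3(BJ)/def2-SVP in the gas phase that comes to 16.7 kcal/mol.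

B: And for the whole step?

A: Across the whole step it gives a reaction energy of 2.8 kcal/mol in electronic energy between the separate, relaxed molecules of the two sides at B3LYP-D3(BJ)/def2-SVP in the gas phase.

B: And with another functional on the same basis set?

A: On the same geometries there stands a barrier in electronic energy above the reactant at its lowest located minimum at ωB97X-D/def2-SVP//B3LYP-D3(BJ)/def2-SVP in the gas phase that comes to 24.8 kcal/mol. In electronic energy in the gas phase, the change from B3LYP-D3(BJ)/def2-SVP to ωB97X-D/def2-SVP//B3LYP-D3(BJ)/def2-SVP raises the barrier, counted from the reactant at its lowest located minimum, by 8.1 kcal/mol. For the reaction as a whole there is a reaction energy of 6.4 kcal/mol in electronic energy between the separate, relaxed molecules of the two sides at ωB97X-D/def2-SVP//B3LYP-D3(BJ)/def2-SVP in the gas phase.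

B: That leaves one more functional, which brings another basis set as well.

A: On those geometries the calculation arrives at a barrier in electronic energy above the reactant at its lowest located minimum at PBE0-D3(BJ)/def2-TZVP//B3LYP-D3(BJ)/def2-SVP in the gas phase that comes to 29.4 kcal/mol. In electronic energy in the gas phase, the change from B3LYP-D3(BJ)/def2-SVP to PBE0-D3(BJ)/def2-TZVP//B3LYP-D3(BJ)/def2-SVP raises the barrier, counted from the reactant at its lowest located minimum, by 12.7 kcal/mol. The reaction as a whole comes with a reaction energy of 18.5 kcal/mol in electronic energy between the separate, relaxed molecules of the two sides at PBE0-D3(BJ)/def2-TZVP//B3LYP-D3(BJ)/def2-SVP in the gas phase.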